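`N[CH:9]=[CH2:5].C[C:3](=[CH2:8])[NH2:4]`

Six atoms make up the ring in which the bonds change at the saddle point: N4, C3, C8, C9, C5 and the migrating H4. The two molecules that enter it are `N[CH:9]=[CH2:5]` and `C[C:3](=[CH2:8])[NH2:4]`. In the drawn structures C9-C8 forms and joins the two carbon skeletons, while N4-H4 breaks and C5-H4 forms, so the hydrogen passes from the amino nitrogen of one molecule to the terminal methylene carbon of the other. Within the same step C8-C3 drops to a single bond, C9-C5 drops to a single bond, and C3-N4 rises to a double bond. The outcome is the imine `[H]/[N:4]=[C:3](\C)[CH2:8][CH:9]([CH3:5])N`, in which C9 keeps its own amino group and C5 has become a methyl carbon.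

The saddle point and the minima on both sides of it were optimised at B3LYP-D3(BJ)/def2-SVP in the gas phase; every other level enters as a single point on those geometries. How high is the climb to this six-membered arrangement, and how much does the number move when the level is exchanged? On conventions, barriers are counted from the separated molecules; unless something else is named they are given in electronic energy, in the gas phase, at B3LYP-D3(BJ)/def2-SVP. For the geometry's own level the calculation gives a 22.4 kcal/mol barrier in electronic energy above the separated molecules at B3LYP-D3(BJ)/def2-SVP in the gas phase.

Taking the same functional and basis set without the dispersion term, the calculation gives a 29.0 kcal/mol barrier in electronic energy above the separated molecules at B3LYP/def2-SVP//B3LYP-D3(BJ)/def2-SVP in the gas phase. Set against the starting value, going from B3LYP-D3(BJ)/def2-SVP to B3LYP/def2-SVP//B3LYP-D3(BJ)/def2-SVP, in electronic energy in the gas phase, raises the barrier, counted from the separated molecules, by 6.6 kcal/mol.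

What does the remaining level, with another functional and another basis set, give for the same step? The calculation gives a 30.1 kcal/mol barrier in electronic energy above the separated molecules at M06-2X/def2-TZVP//B3LYP-D3(BJ)/def2-SVP in the gas phase. Again set against the geometry's own level, going from B3LYP-D3(BJ)/def2-SVP to M06-2X/def2-TZVP//B3LYP-D3(BJ)/def2-SVP, in electronic energy in the gas phase, raises the barrier, counted from the separated molecules, by 7.7 kcal/mol.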